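`Br[C:5]#[N+:8][O-:1].C1C[C:3](=[O:6])C1`

The ring of atoms in which the bonds change has five members: C5, N8, O1, C3 and O6. Three of them come from one molecule and two from the other, and two new bonds join the pieces. Here is the reaction as drawn: `Br[C:5]#[N+:8][O-:1].C1C[C:3](=[O:6])C1>>Br[C:5]1=[N:8][O:1][C:3]2(CCC2)[O:6]1`. As drawn, from left to right, this step is a 1,3-dipolar cycloaddition of a nitrile oxide to a carbonyl group.

Read the left side atom by atom. In `[O-:1][N+:8]#[C:5]Br` a bromine is bonded to C5, C5 is joined to N8 by a triple bond, and N8 carries O1. The formal charges are plus on N8 and minus on O1. In `[O:6]=[C:3]1CCC1` the reacting part is the carbonyl group: C3 is double-bonded to O6, and C3 is a member of a four-membered carbon ring. The other three ring carbons keep their bonds as drawn.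

Now the right side. In `Br[C:5]1=[N:8][O:1][C:3]2(CCC2)[O:6]1` the two new bonds stand: C5-O6 and O1-C3. O1 and O6 are both bonded to C3, so C3 is the one atom shared by the four-membered ring and the new five-membered ring. Bromine stays on C5. C5-N8 is drawn as a double bond on this side. O6-C3 drops to a single bond. The formal charges are gone.

From the drawings alone one can say which atoms must meet; the heights and distances along the way have to come from a calculation. Barriers are counted from the complex of the two partners; unless something else is named they are given in electronic energy, in the gas phase, at B3LYP-D3(BJ)/def2-SVP. Bond orders are Wiberg bond orders in the IAO basis.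

Take C5 with O6, and O1 with C3, on the climb. 27% into the stretch of the path in which the bonds change, the electronic energy at B3LYP-D3(BJ)/def2-SVP in the gas phase stands at 16.6 kcal/mol above the complex of the two partners; C5-O6 is 2.06 Å long (bond order 0.20), O1-C3 is 2.25 Å long (0.19).

Where on the path does the transition state lie? The transition state comes at 37% of the stretch of the path in which the bonds change. How far have the bond changes come there? Judged by how far the bond changes have come at the transition state, 29% on average (under 40% early, over 60% late), the transition state is early; the per cent of the stretch says where it lies on the way, which is another measure. And how high is the barrier? The calculation gives a 17.8 kcal/mol barrier in electronic energy above the complex of the two partners at B3LYP-D3(BJ)/def2-SVP in the gas phase. Next to it stands an 18.4 kcal/mol barrier in electronic energy above the complex of the two partners at ωB97M-V/def2-TZVP//B3LYP-D3(BJ)/def2-SVP in the gas phase. The path has a single stage.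

Look again at the same four atoms: C5, O6, O1 and C3. 96% into the stretch of the path in which the bonds change, the electronic energy at B3LYP-D3(BJ)/def2-SVP in the gas phase stands at 20.6 kcal/mol below the complex of the two partners; C5-O6 is 1.39 Å long (bond order 1.01), O1-C3 is 1.57 Å long (0.84). The point at 96% of that stretch is not the path's end: its energy stands 7.1 kcal/mol above the minimum at the product end of the path. The step has a -27.7 kcal/mol reaction energy in electronic energy between the minima at the two ends of the path at B3LYP-D3(BJ)/def2-SVP in the gas phase. With the geometries unchanged, a better level, ωB97M-V/def2-TZVP, gives this step a reaction energy of -36.9 kcal/mol.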